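What has to happen to the atoms in `COCC[C@:9]1([Cl:1])[N:5]=[N:8]1>>COCC[C:9][Cl:1].[N:5]#[N:8]`?

The step drawn here, read from left to right, is a loss of dinitrogen from a diazirine to a carbene.

Begin with the bonds that have to be made and broken. C9-N5 and C9-N8 break; they are the two bonds that tie C9 to the nitrogen atoms. No bond forms between atoms that stand apart in the reactant. C9-Cl1 is drawn as a single bond on both sides of the arrow.

Now take the reactant, `COCC[C:9]1([Cl:1])[N:5]=[N:8]1`, atom by atom. It is a three-membered ring of C9, N5 and N8, with a double bond drawn between N5 and N8. Those two nitrogen atoms bear nothing beyond each other and C9. C9 is the only carbon of the ring, and it carries no hydrogen. Outside the ring it bears two substituents: the chlorine atom Cl1 and an open chain. Two methylene carbons in that chain separate C9 from an ether oxygen, and a methyl group closes the chain at the far end. None of the chain's bonds stands among those that change, so the methoxy end is a spectator in this drawing.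

One molecule on the left gives two on the right, `COCC[C:9][Cl:1]` and `[N:5]#[N:8]`. What is new is a free dinitrogen molecule with a triple bond between N5 and N8, and a C9 that has lost its ring and now has just two neighbours, Cl1 and the methylene carbon of the chain. Every atom on both sides of the arrow is drawn with a formal charge of zero.

In this class one molecule passes through the saddle point; level, geometries and harmonic frequencies: B3LYP-D3(BJ)/def2-SVP; an ideal gas, 298.15 K, 1 atm; barriers count from the reactant at its lowest located minimum. A Gibbs free energy of activation adds to the electronic barrier the changes in zero-point energy, thermal enthalpy and, times minus the temperature, entropy. The barrier goes from 34.1 kcal/mol in electronic energy to 31.5 kcal/mol in free energy: by -2.6 kcal/mol. The entropy term alone comes to -0.6 kcal/mol: a single molecule keeps its translation and nearly all its rotation on the way to the saddle point. Over 53 counted reactions of the class: a median of -2.1 kcal/mol, -2.8 kcal/mol to -1.3 kcal/mol for four in five; here it lies inside that range. Taking 2.1 kcal/mol off the electronic barrier of each of these reactions gave the one in free energy to within 0.8 kcal/mol in at least four cases in five: the margin to keep. For this reaction the median correction gives 32.0 kcal/mol, the computed barrier 31.5 kcal/mol: a gap of 0.5 kcal/mol, inside the margin.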